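Exam question: trace the step `O=C1CC[N+:9](=[CH2:5])[N-:8]1.C[C:7]#[C:2]Br>>C[C:7]1=[C:2](Br)[N:8]2C(=O)CC[N:9]2[CH2:5]1` along its path from the reactant end to the product end, and give the height of its barrier.

The answer starts from the groups around the reacting atoms in `O=C1CC[N+:9](=[CH2:5])[N-:8]1` and `C[C:7]#[C:2]Br`. In the first reactant, C5 is a methylene end, joined by a double bond to N9, which carries the formal positive charge. N9 is bonded straight to N8, which carries the formal negative charge. N8 also stands next to the carbonyl group of the five-membered ring, and N9 is tied into the same ring through two methylene groups. In the second reactant, C7 bears a methyl group and C2 bears the bromine atom, and these two carbons share a triple bond.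

The product `C[C:7]1=[C:2](Br)[N:8]2C(=O)CC[N:9]2[CH2:5]1` tells which bonds must change. C5-C7 forms and N8-C2 forms, so two bonds form. C5-N9 drops to a single bond. C7-C2 is drawn as a triple bond on the left and as a double bond on the right. The product holds two fused five-membered rings, which share the nitrogen-nitrogen bond.

The step drawn here, read from left to right, is a 1,3-dipolar cycloaddition of an azomethine imine to an alkyne.

The drawing leaves the energies open, and two conventions apply to everything from here on. Unless something else is named, barriers are counted from the complex of the two partners and given in electronic energy, in the gas phase, at B3LYP-D3(BJ)/def2-SVP. The bond orders are of Wiberg's kind, in the IAO basis. The path has a single stage.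

C5 and C7 are the atoms of one new bond, and N8 and C2 are those of the other, so these four atoms are the ones to watch along the path. Once 3% of the stretch of the path in which the bonds change lies behind, the electronic energy at B3LYP-D3(BJ)/def2-SVP in the gas phase has come to 8.1 kcal/mol above the complex of the two partners; C5-C7 measures 2.66 Å (bond order 0.06), N8-C2 measures 2.67 Å (0.05).

Where does the transition state lie? The transition state lies at 32% of the stretch of the path in which the bonds change.

How high does the path reach at that saddle point? The calculation gives a barrier that comes to 14.0 kcal/mol above the complex of the two partners, in electronic energy at B3LYP-D3(BJ)/def2-SVP in the gas phase. Beside it stands a barrier that comes to 17.0 kcal/mol above the complex of the two partners, in electronic energy at ωB97M-V/def2-TZVP//B3LYP-D3(BJ)/def2-SVP in the gas phase.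

Does this transition state count as early or late? Early or late is judged here by the bond orders: on average the two forming bonds have come 25% of their way at the transition state (early under 40%, late over 60%), which makes it early; the place on the way, in per cent of the stretch, is a second measure.

Now the same four atoms again: C5, C7, N8 and C2. Once 74% of the stretch of the path in which the bonds change lies behind, the electronic energy at B3LYP-D3(BJ)/def2-SVP in the gas phase has come to 13.6 kcal/mol below the complex of the two partners; C5-C7 measures 1.61 Å (bond order 0.90), N8-C2 measures 1.90 Å (0.68).

The path goes on beyond the point at 74% of that stretch: the energy there is still 41.2 kcal/mol above the minimum at the product end of the path. The step has a reaction energy of -54.8 kcal/mol between the minima at the two ends of the path, in electronic energy at B3LYP-D3(BJ)/def2-SVP in the gas phase.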